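This case begins at the reactant end of the path, with every bond still as drawn on the left of the scheme: `O=C1CC[N+:2](=[CH2:6])[N-:9]1.Fc1cc(F)cc(C[C:3]#[CH:5])c1>>O=C1CC[N:2]2[CH2:6][CH:5]=[C:3](Cc3cc(F)cc(F)c3)[N:9]12`. As drawn, from left to right, this step is a 1,3-dipolar cycloaddition of an azomethine imine to an alkyne.

The left-hand molecule is a five-membered ring of two nitrogen atoms and three carbon atoms, one of these carbons being a carbonyl carbon. N9 carries the formal negative charge and is bonded to that carbonyl carbon. N2 carries the formal positive charge and is joined by a double bond to C6, a methylene carbon outside the ring. The right-hand molecule is a terminal alkyne: C5 bears the hydrogen, and C3 bears a methylene group that links it to a benzene ring with two fluorine substituents.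

Two bonds must form, C6-C5 and N9-C3. The product as drawn is bicyclic, with two five-membered rings that share the two nitrogen atoms, and it carries no formal charges. In the same drawing C6-N2 drops to a single bond, and C5-C3, triple on the left, stands as a double bond on the right. C3 ends up bonded to N9, so the benzylic side chain sits on the ring carbon attached to nitrogen, while C5 keeps its hydrogen.

The drawing gives no energies. It leaves open where on the path the transition state lies, how high it stands, and whether the two new bonds change together or one after the other. For what follows, unless something else is named, barriers are counted from the complex of the two partners and given in electronic energy, in the gas phase, at B3LYP-D3(BJ)/def2-SVP. Throughout, bond orders are Wiberg bond orders in the IAO basis.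

In the calculation, the pairs to watch are C6 with C5 and N9 with C3: at 2% of the stretch of the path in which the bonds change, the electronic energy at B3LYP-D3(BJ)/def2-SVP in the gas phase is 5.1 kcal/mol above the complex of the two partners, with C6-C5 at 2.62 Å (bond order 0.07), N9-C3 at 2.69 Å (0.05).

Where does the transition state lie? The transition state is reached at 32% of the stretch of the path in which the bonds change.

How high does it stand? The calculation gives a barrier of 11.9 kcal/mol above the complex of the two partners, in electronic energy at B3LYP-D3(BJ)/def2-SVP in the gas phase. A second calculation gives a barrier of 15.7 kcal/mol above the complex of the two partners, in electronic energy at ωB97M-V/def2-TZVP//B3LYP-D3(BJ)/def2-SVP in the gas phase.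

Which of the two forming bonds has come further at that saddle point? At the transition state, N9-C3 is less advanced than C6-C5.

How far along is the transition state when judged by bond orders? The two forming bonds have made 27% of their change in bond order at the transition state, on average: by that measure (under 40% early, over 60% late) it is early; where it lies on the way, in per cent of the stretch, is another measure.

Returning to the same two pairs of atoms, C6 with C5 and N9 with C3, at 50% of the stretch of the path in which the bonds change, the electronic energy at B3LYP-D3(BJ)/def2-SVP in the gas phase is 5.6 kcal/mol above the complex of the two partners, with C6-C5 at 1.84 Å (bond order 0.69), N9-C3 at 2.26 Å (0.38). The point at 50% of that stretch is not the path's end: its energy stands 59.2 kcal/mol above the minimum at the product end of the path. The path as a whole has a reaction energy of -53.6 kcal/mol between the minima at the two ends of the path, in electronic energy at B3LYP-D3(BJ)/def2-SVP in the gas phase.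

Do C6-C5 and N9-C3 change together or one after the other? Along the path C6-C5 changes before N9-C3. In terms of position on the path, C6-C5 has made half of its change by 40% of the stretch of the path in which the bonds change, and N9-C3 has made half of its change by 63% of that stretch.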